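`O=[C:1]=[CH:7]Br.Fc1cc(F)cc([CH:5]=[O:2])c1`

Two new bonds have to be made here: C7-C5 and C1-O2. C7 is the bromine-bearing carbon of `O=[C:1]=[CH:7]Br` and C1 is its carbonyl carbon, while C5 and O2 are the carbonyl carbon and oxygen of `[O:2]=[CH:5]c1cc(F)cc(F)c1`. Nothing comes off either molecule. C7-C1 drops to a single bond, and C5-O2 drops to a single bond. The product `O=C1O[C@@H](c2cc(F)cc(F)c2)[C@@H]1Br` carries a four-membered ring, with the bromine and the difluorophenyl group on neighbouring ring carbons.

One saddle point stands between the two sides, and anyone planning around this step wants its height. How high is it? Which height is meant, once zero-point energy, enthalpy and free energy enter the count? And how far does the figure move when the method changes while the geometries stay put?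

As the reference for everything below, energies are given in electronic energy at ωB97M-V/def2-TZVP//B3LYP-D3(BJ)/def2-SVP in the gas phase, unless something else is named, and a barrier is counted from the separated molecules. On that basis the saddle point carries a barrier in electronic energy above the separated molecules at ωB97M-V/def2-TZVP//B3LYP-D3(BJ)/def2-SVP in the gas phase that comes to 18.4 kcal/mol. That is the bare figure, and the other kinds of energy come one at a time. With the zero-point energy included, the calculation reports a barrier in electronic energy with zero-point energy above the separated molecules at ωB97M-V/def2-TZVP//B3LYP-D3(BJ)/def2-SVP in the gas phase that comes to 19.8 kcal/mol. Enthalpy is the next kind, and here the saddle point has a barrier in enthalpy above the separated molecules at ωB97M-V/def2-TZVP//B3LYP-D3(BJ)/def2-SVP in the gas phase that comes to 19.3 kcal/mol. Free energy comes next, with a barrier in free energy (harmonic, 1 atm) above the separated molecules at ωB97M-V/def2-TZVP//B3LYP-D3(BJ)/def2-SVP in the gas phase that comes to 32.2 kcal/mol in the calculation. Read on the method of the geometries, going from electronic energy to free energy (harmonic, 1 atm) at B3LYP-D3(BJ)/def2-SVP in the gas phase raises the barrier, counted from the separated molecules, by 13.8 kcal/mol.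

The treatment of low modes after Grimme places each vibration's entropy between that of a harmonic oscillator and that of a free rotor, the softer the vibration the closer to the rotor, and keeps zero-point energy and enthalpy harmonic. Treated that way, the saddle point comes out with a barrier in free energy (low modes after Grimme, 1 atm) above the separated molecules at ωB97M-V/def2-TZVP//B3LYP-D3(BJ)/def2-SVP in the gas phase that comes to 33.4 kcal/mol. The standard state is the last thing to change. Harmonic free energy then stands with a barrier in free energy (harmonic, 1 M) above the separated molecules at ωB97M-V/def2-TZVP//B3LYP-D3(BJ)/def2-SVP in the gas phase that comes to 30.3 kcal/mol. The same switch applied to the low-mode treatment leaves a barrier in free energy (low modes after Grimme, 1 M) above the separated molecules at ωB97M-V/def2-TZVP//B3LYP-D3(BJ)/def2-SVP in the gas phase that comes to 31.5 kcal/mol.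

What about the method? The geometries now stay fixed, and only the energy on top of them is worked out anew. On the geometries optimised at B3LYP-D3(BJ)/def2-SVP, the saddle point's and those of the minima on both sides, the barrier in electronic energy above the separated molecules in the gas phase comes to 11.6 kcal/mol at B3LYP-D3(BJ)/def2-SVP, 15.1 kcal/mol at B3LYP/6-31G(d), 18.9 kcal/mol at ωB97X-D/def2-TZVP and 18.4 kcal/mol at ωB97M-V/def2-TZVP. Counted from the geometries' own method, going from B3LYP-D3(BJ)/def2-SVP to B3LYP/6-31G(d)//B3LYP-D3(BJ)/def2-SVP, in electronic energy in the gas phase, raises the barrier, counted from the separated molecules, by 3.5 kcal/mol. By the same count, going from B3LYP-D3(BJ)/def2-SVP to ωB97X-D/def2-TZVP//B3LYP-D3(BJ)/def2-SVP, in electronic energy in the gas phase, raises the barrier, counted from the separated molecules, by 7.3 kcal/mol.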